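`C=C[C:6]#[N+:4][O-:3].O=S(=O)(c1ccc(Cl)cc1)[C:2]#[N:1]`

Take the vinyl group on C6 of the one reaction, put a trifluoromethyl group in its place, and you have the single change between the two cases. Here is the vinyl member as drawn, with its labels: `C=C[C:6]#[N+:4][O-:3].O=S(=O)(c1ccc(Cl)cc1)[C:2]#[N:1]>>C=C[c:6]1[n:4][o:3][c:2](S(=O)(=O)c2ccc(Cl)cc2)[n:1]1`. In the other member, `[O-][N+]#CC(F)(F)F` stands in place of `C=CC#[N+][O-]`, and the partner `N#CS(=O)(=O)c1ccc(Cl)cc1` is the same in both.

Where does the group sit? Read the labels off the product: C6 is bonded to N1 and N4 in a five-membered ring, and C6-N1 forms in this step, as does O3-C2. The change stands directly on an atom that gains a bond, C6.

You now have three questions in front of you. What happens to the barrier? What happens to each of the two new bonds at the transition state? And where does each reaction end up?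

Let us fix the ground for the energies: the level is ωB97M-V/def2-TZVP//B3LYP-D3(BJ)/def2-SVP in the gas phase and the energies are given in electronic energy, unless something else is named; a barrier is counted from the complex of the two partners. Now the barrier itself: from the vinyl member to the trifluoromethyl member the barrier in electronic energy above the complex of the two partners at ωB97M-V/def2-TZVP//B3LYP-D3(BJ)/def2-SVP in the gas phase goes up by 1.3 kcal/mol, from 15.7 kcal/mol to 17.0 kcal/mol.

Turn to the transition state of each member, and take the bonds one at a time. Start with C6-N1, the new bond at the atom that carries the group. C6-N1 at the transition state of the trifluoromethyl member, 2.02 Å, is shorter than that bond at the transition state of the vinyl member, 2.09 Å. What about O3-C2, the other new bond? O3-C2 at the transition state of the trifluoromethyl member, 2.30 Å, is longer than that bond at the transition state of the vinyl member, 2.15 Å.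

Lengths are one measure; how far each bond has come is another, and for that you need a definition: by bond order is meant the Wiberg bond order in the IAO basis, at B3LYP-D3(BJ)/def2-SVP. Compare the two members on that measure. The mean share of their change in bond order that the two forming bonds have made at the transition state of the vinyl member, 22%, and that at the transition state of the trifluoromethyl member, 21%, are about the same. Which new bond has come further in the vinyl member? C6-N1 and O3-C2 are about equally far along at the transition state of the vinyl member. And how does the position on the path look for the pair? The transition state is early in both members. How evenly do the bonds change in each member? The synchronicity at the transition state of the vinyl member, 0.91, is larger than that at the transition state of the trifluoromethyl member, 0.79.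

Where does each step end? The reaction energy in electronic energy between the minima at the two ends of the path at ωB97M-V/def2-TZVP//B3LYP-D3(BJ)/def2-SVP in the gas phase for the trifluoromethyl member, -59.1 kcal/mol, is lower than that for the vinyl member, -55.6 kcal/mol.

You may also want the barriers at the level of the geometries. The vinyl member has a barrier of 13.6 kcal/mol in electronic energy above the complex of the two partners at B3LYP-D3(BJ)/def2-SVP in the gas phase for the vinyl member. The trifluoromethyl member has a barrier of 14.8 kcal/mol in electronic energy above the complex of the two partners at B3LYP-D3(BJ)/def2-SVP in the gas phase for the trifluoromethyl member.

Now, how do the barrier and the O3-C2 distance go together in this pair?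

In this pair the lower barrier in electronic energy above the complex of the two partners at ωB97M-V/def2-TZVP//B3LYP-D3(BJ)/def2-SVP in the gas phase goes with the shorter O3-C2 distance at the transition state.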